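The bonds to be made and broken carry their atom labels in the reaction as drawn: `CCC(=O)c1cc[n:3]cc1.C[C:1](=[O:6])[O:4][OH:2]>>CCC(=O)c1cc[n+:3]([O-:2])cc1.C[C:1]([OH:6])=[O:4]`. As drawn, from left to right, this step is an oxidation of a pyridine at nitrogen to its N-oxide by a peracid. The pyridine `CCC(=O)c1cc[n:3]cc1` is a six-membered ring of one nitrogen and five carbons, and one ring carbon bears a ketone group whose carbonyl carbon also holds an ethyl group. The ring nitrogen is N3, which stands opposite that ring carbon, has two ring carbons as neighbours, and bears no hydrogen and no formal charge on the left of the arrow. The peracid `C[C:1](=[O:6])[O:4][OH:2]` has a methyl group on C1; C1 is double-bonded to O6 and single-bonded to O4, O4 is joined to O2, and O2 holds H2. O2 passes from O4 to N3: N3-O2 forms and O2-O4 breaks. H2 passes from O2 to O6: H2-O6 forms and O2-H2 breaks. In the N-oxide `CCC(=O)c1cc[n+:3]([O-:2])cc1`, N3 carries a formal positive charge and O2 a formal negative charge, and O2 is bonded to N3 alone. The acid `C[C:1]([OH:6])=[O:4]` is the other product. On the way to it, C1-O4 rises to a double bond and C1-O6 drops to a single bond. A barrier is counted from the separated molecules; one level serves throughout, B3LYP-D3(BJ)/def2-SVP, and the energies are electronic; the geometries are those optimised in the gas phase, and a solvent model enters by single-point energies on them. This step has a barrier of 10.5 kcal/mol in a conductor-like polarizable continuum model of acetonitrile and one of 11.6 kcal/mol in the SMD (solvation model based on density) continuum model of acetonitrile: a change of +1.1 kcal/mol. With 55 steps of this class counted, the same change of model shifts the barrier by +1.4 kcal/mol in the median, and by +0.9 kcal/mol to +1.7 kcal/mol in eight of ten; this step is one of the counted; it lies within that span. When a further step of the class is taken up, the estimate of the barrier in the SMD model of acetonitrile is the value in the conductor-like model of acetonitrile plus 1.4 kcal/mol, plus or minus 0.5 kcal/mol, the farthest that the span runs from its median; the margin takes up the spread of the shift: how near a continuum model comes to a real solvent is another matter. With this step's own numbers the rule reads 10.5 kcal/mol plus 1.4 kcal/mol, or 11.9 kcal/mol, beside 11.6 kcal/mol computed in the SMD model of acetonitrile, a distance of 0.3 kcal/mol, inside the margin; had nothing been added, 1.1 kcal/mol would lie between the two.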